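Here is the step on the board, with the reacting atoms numbered: `C[N:5]=[N+:2]=[N-:7].C/[CH:8]=[CH:9]\[N+](=O)[O-]>>C[N:5]1[N:2]=[N:7][C@@H:8](C)[C@H:9]1[N+](=O)[O-]`. What catches the eye? The forecaster's first thought was that the nitro group should polarise the alkene. C8 would then be the electrophilic site.

As drawn, from left to right, this step is a 1,3-dipolar cycloaddition of an azide to an alkene. Partner A is `C[N:5]=[N+:2]=[N-:7]`, which bears N2, N5 and N7, and partner B is `C/[CH:8]=[CH:9]\[N+](=O)[O-]`, which bears C8 and C9.

Before we go on with that reasoning, read the structures for yourself. N5 carries the methyl group. N7 is the terminal nitrogen, and N2 stands between them. On the alkene, C9 carries the nitro group and C8 carries a methyl group, and the two groups stand cis as drawn. Which atoms join? N5 bonds to C9 and N7 bonds to C8, so a ring of five atoms closes in the product: N5, N2, N7, C8 and C9. Two bonds form in this step. What gives way? N5-N2 drops to a single bond, and C9-C8 drops to a single bond. In the drawn azide, N2 carries a formal positive charge and N7 a formal negative charge. In the product both atoms are neutral.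

Now back to the forecaster. The forecaster reasoned that the terminal nitrogen N7 would act as the nucleophile toward C8. N7-C8 should then be the shorter of the two forming bonds at the transition state. N5-C9 should be the longer one. The forecaster guessed a length for each of them. How high should the climb be? The forecaster thought that the cis methyl group would resist the approach. It reasoned that the nitro group would have to give up part of its conjugation. Both costs should go into the barrier, and the forecaster named a figure for it. And the look of the transition state? The forecaster expected a central one that would resemble neither the reactants nor the product.

Now open the calculation. The path runs in one stage. Go to the saddle point and begin with the bond at the nitro-bearing carbon. There the optimised structure has N5-C9 measuring 2.13 Å at the transition state. The forecast of 2.30 Å for N5-C9 turned out 0.17 Å too long. And the other new bond? Here you find N7-C8 measuring 2.04 Å. The forecast of 2.10 Å for N7-C8 turned out 0.06 Å too long, which counts as a hit. How much distance is left to cover? The path ends with N5-C9 measuring 1.42 Å at the product end of the path and N7-C8 measuring 1.48 Å.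

Distances are one measure, bond orders another. For those, keep in mind that the bond orders are of Wiberg's kind, in the IAO basis and the charges are IAO charges, at B3LYP-D3(BJ)/def2-SVP. At the saddle point, the bond order of N7-C8 at the transition state, 0.42, is larger than that of N5-C9, 0.33. How far has each of the two come? N5-C9 has made 32% of its change in bond order at the transition state, and N7-C8 has made 43% of its change in bond order. Inside the partners you find a bond order of 1.45 for N5-N2, a bond order of 1.43 for C9-C8 and a bond order of 2.07 for N2-N7. And the event as a whole? The two forming bonds have made 37% of their change in bond order on average, and the calculation adds a synchronicity of 0.86 at the transition state. The blind forecast that the transition state would be central does not hold: the transition state is early.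

Which way does charge run? Look at the frontier orbitals of the two molecules. The gap from the HOMO of partner A to the LUMO of partner B at B3LYP-D3(BJ)/def2-SVP, 4.6 eV, is smaller than the gap from the HOMO of partner B to the LUMO of partner A at B3LYP-D3(BJ)/def2-SVP, 7.2 eV. Charge moves as well: partner A has given up 0.04 e of charge at the transition state, and partner B has taken up 0.04 e of charge at the transition state.

Now we can talk about energy, and you need the ground rules for that. What follows is electronic energy at ωB97M-V/def2-TZVP on geometries from B3LYP-D3(BJ)/def2-SVP in the gas phase, with each barrier counted from the complex of the two partners, wherever nothing else is named. What does it cost to pull the partners into their shapes at the saddle point? The electronic distortion energy of partner A at B3LYP-D3(BJ)/def2-SVP in the gas phase, 23.5 kcal/mol, is larger than that of partner B, 9.5 kcal/mol. How does that bill close? The 23.5 kcal/mol of electronic energy to distort partner A, the 9.5 kcal/mol of electronic energy to distort partner B and the electronic interaction energy of -21.4 kcal/mol between them add up to the barrier of 11.6 kcal/mol in electronic energy above the separated molecules at B3LYP-D3(BJ)/def2-SVP in the gas phase. Beside that stands a barrier of 20.2 kcal/mol above the complex of the two partners, in electronic energy at B3LYP-D3(BJ)/def2-SVP in the gas phase. The depth of the complex is no sharp number here: in a double-zeta basis close partners borrow each other's basis functions, and that lowers both the complex and the transition state by a few kcal/mol against the separated molecules. Next, surround the step with a continuum and ask what happens. The barrier, counted from the separated molecules, rises by 1.6 kcal/mol on the way from the gas phase into the SMD (solvation model based on density) continuum model of acetonitrile, at B3LYP-D3(BJ)/def2-SVP, in electronic energy. The barrier, counted from the separated molecules, moves by 0.4 kcal/mol on the way from the gas phase into the SMD (solvation model based on density) continuum model of toluene, at B3LYP-D3(BJ)/def2-SVP, in electronic energy: the two values count as about the same. Looking at the whole step, the calculation has a -29.8 kcal/mol reaction energy between the minima at the two ends of the path, in electronic energy at ωB97M-V/def2-TZVP//B3LYP-D3(BJ)/def2-SVP in the gas phase. And the height above the complex, the number you have been waiting for? The calculation arrives at a barrier of 23.2 kcal/mol above the complex of the two partners, in electronic energy at ωB97M-V/def2-TZVP//B3LYP-D3(BJ)/def2-SVP in the gas phase. The blind forecast of 18.0 kcal/mol for the barrier in electronic energy above the complex of the two partners at ωB97M-V/def2-TZVP//B3LYP-D3(BJ)/def2-SVP in the gas phase turned out 5.2 kcal/mol too low.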